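`Fc1c(F)c(F)c([N+:7]([CH-:6][CH:2]=[CH2:1])=[CH2:3])c(F)c1F`

What becomes of C3-C1, N7-C3, C2-C1 and C6-C2 in `Fc1c(F)c(F)c([N+:7]([CH-:6][CH:2]=[CH2:1])=[CH2:3])c(F)c1F>>Fc1c(F)c(F)c([N:7]2[CH:6]=[CH:2][CH2:1][CH2:3]2)c(F)c1F`, and how far does the barrier of this step move between two kinds of calculation?

The step drawn here, read from left to right, is a 1,5-electrocyclisation of a C-vinyl azomethine ylide.

Start with the bond that has to be made: C3-C1, between the two carbon ends of the reactant. It is the one bond that forms, and as drawn no bond breaks. The other three changes are changes of order. N7-C3 drops to a single bond. C2-C1 drops to a single bond. C6-C2 rises to a double bond.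

Now look at what sits at each of these atoms in the reactant. N7 carries the formal positive charge and has three neighbours: the pentafluorophenyl ring, C3 through a double bond, and C6 through a single bond. C3 is a methylene end with two hydrogens. C6 carries the formal negative charge and one hydrogen, and a single bond joins it to C2. C2 bears one hydrogen and is double-bonded to C1, the second methylene end, with two hydrogens. The open chain therefore runs over five atoms, C3, N7, C6, C2 and C1, with a methylene group at each terminus. The aromatic ring on N7 has fluorine on all five of its other carbons.

The product is neutral and holds a new five-membered ring of N7, C6, C2, C1 and C3. N7 now has three single bonds, one of them to the pentafluorophenyl ring, and C1 and C3 are ring methylene groups.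

Gas phase, electronic energies, barriers from the reactant at its lowest located minimum; the geometries come from B3LYP-D3(BJ)/def2-SVP.

This step's barrier reads 8.8 kcal/mol at B3LYP-D3(BJ)/def2-SVP and 8.0 kcal/mol at ωB97M-V/def2-TZVP, a move by -0.8 kcal/mol.

Eight of ten of the 93 steps of its class computed alike show a move between -1.9 kcal/mol and -0.6 kcal/mol, with a median of -1.6 kcal/mol: this step lies inside that span.

In eight of ten or more of these steps the class's median, added to the barrier at B3LYP-D3(BJ)/def2-SVP, gave the barrier at ωB97M-V/def2-TZVP to within 1.0 kcal/mol: on a next step of the class computed alike allow for that much.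

This step's own sum, 7.2 kcal/mol, misses its barrier at ωB97M-V/def2-TZVP by 0.8 kcal/mol: within the allowance; without the median added the miss is 0.8 kcal/mol; this step is itself among the 93 steps counted.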